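`CC(C)[N:3]=[N+:5]=[N-:6].c1coc([C:9]#[CH:2])c1`

Notes to self, structures before anything else. In the azide, N3 carries an isopropyl group, N5 sits in the middle of the nitrogen chain, and N6 is the open end, with nothing else attached. As drawn, N5 has a formal positive charge and N6 a formal negative charge, and N3-N5 and N5-N6 are both double bonds. On the alkyne, C9 bears a furan ring and C2 is the terminal carbon, with one hydrogen on it. C2-C9 is drawn as a triple bond. The whole step: `CC(C)[N:3]=[N+:5]=[N-:6].c1coc([C:9]#[CH:2])c1>>CC(C)[n:3]1[n:5][n:6][c:9](-c2ccco2)[cH:2]1`. As drawn, from left to right, this step is a 1,3-dipolar cycloaddition of an azide to an alkyne.

Reading the two sides against each other, N3-C2 forms and N6-C9 forms. N3 ends up bonded to the carbon with the hydrogen, and N6 to the carbon with the furan ring. The product has a five-membered ring of three nitrogens and two carbons, with the isopropyl group on one nitrogen and the furan ring on one carbon. The furan ring is drawn alike on both sides, and the product side shows no formal charge. Open for now: the place, the height and the character of the transition state.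

Conventions for all that comes next: the setting, unless another is named: electronic energy, B3LYP-D3(BJ)/def2-SVP, the gas phase, with a barrier measured from the complex of the two partners. Bond orders are Wiberg bond orders in the IAO basis and charges are IAO charges.

Where on the path does the transition state lie? The transition state lies at 30% of the stretch of the path in which the bonds change. What do N3-C2 and N6-C9 look like at that point? 30% into the stretch of the path in which the bonds change, the electronic energy at B3LYP-D3(BJ)/def2-SVP in the gas phase stands at 17.8 kcal/mol above the complex of the two partners; N3-C2 is 2.13 Å long (bond order 0.30), N6-C9 is 2.29 Å long (0.26). How high is the barrier? The calculation finds a 17.8 kcal/mol barrier in electronic energy above the complex of the two partners at B3LYP-D3(BJ)/def2-SVP in the gas phase. Alongside it stands a 21.6 kcal/mol barrier in electronic energy above the complex of the two partners at ωB97M-V/def2-TZVP//B3LYP-D3(BJ)/def2-SVP in the gas phase. Is this an early or a late transition state? At the transition state the two forming bonds stand, on average, at 21% of their change in bond order; under 40% counts as early and over 60% as late, so it is early; the per cent of the stretch measures something else, the place on the way. The path runs in one stage.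

Now the atoms N3, C2, N6 and C9 once more, at a point past the transition state. 76% into the stretch of the path in which the bonds change, the electronic energy at B3LYP-D3(BJ)/def2-SVP in the gas phase stands at 23.2 kcal/mol below the complex of the two partners; N3-C2 is 1.60 Å long (bond order 0.98), N6-C9 is 1.71 Å long (0.93). The point at 76% of that stretch is not the path's end: its energy stands 48.0 kcal/mol above the minimum at the product end of the path. The calculation gives a reaction energy of -71.2 kcal/mol in electronic energy between the minima at the two ends of the path at B3LYP-D3(BJ)/def2-SVP in the gas phase.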